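`Clc1ccc([C:6]#[N+:2][S-:7])cc1.c1coc([C:9]#[CH:3])n1>>Clc1ccc(-[c:6]2[n:2][s:7][c:9](-c3ncco3)[cH:3]2)cc1`

`Clc1ccc([C:6]#[N+:2][S-:7])cc1.CO[C:9]#[CH:3]>>CO[c:9]1[s:7][n:2][c:6](-c2ccc(Cl)cc2)[cH:3]1`

The two reactions drawn here belong to one class: read from left to right, each is a 1,3-dipolar cycloaddition of a nitrile sulfide to an alkyne.

The single change between the two reactions is the group on C9 of the alkyne: the oxazol-2-yl member carries an oxazol-2-yl group there, the methoxy member a methoxy group. The oxazol-2-yl group is a five-membered ring of three carbons, one oxygen and one nitrogen, attached to the alkyne through the carbon that stands between its oxygen and its nitrogen. The methoxy group is attached through its oxygen, which also bears a methyl group. In each member the alkyne is terminal: C3 carries a hydrogen, and C3-C9 is drawn as a triple bond.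

The nitrile sulfide is the same in both members. C6 is triply bonded to N2, and N2 singly to S7, with the formal positive charge on N2 and the formal negative charge on S7. C6 also bears a phenyl ring with chlorine para to it.

In both members two bonds form, C6-C3 and S7-C9, and none breaks as drawn. C6-N2 and C3-C9, both triple in the reactants, become bonds of the new ring. The changed group sits directly on C9, an atom that gains a bond, and next to C3, the other alkyne carbon that gains one.

Each product is an isothiazole, a five-membered ring with sulfur and nitrogen adjacent. Its ring runs C6, N2, S7, C9, C3, with the chlorophenyl group on C6, hydrogen on C3 and the changed group on C9.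

Either member's barrier starts from the separated molecules; no structure is optimised anew for either level: the geometries are those of B3LYP-D3(BJ)/def2-SVP; electronic energy and the gas phase hold for every barrier here; no lower barrier is named where the two lie within 1.0 kcal/mol.

At M06-2X/def2-TZVP the calculation gives 10.3 kcal/mol for the oxazol-2-yl member and 12.7 kcal/mol for the methoxy member: the oxazol-2-yl member has the lower one, by 2.4 kcal/mol.

At ωB97M-V/def2-TZVP, the oxazol-2-yl member has a barrier of 8.8 kcal/mol and the methoxy member one of 10.9 kcal/mol; between the two lies a gap of 2.1 kcal/mol, the oxazol-2-yl member being the lower.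

Going from M06-2X/def2-TZVP to ωB97M-V/def2-TZVP, the barrier of the oxazol-2-yl member moves by -1.5 kcal/mol, that of the methoxy member by -1.8 kcal/mol; with its sign, as the methoxy member's barrier less the oxazol-2-yl member's, the gap reads +2.4 kcal/mol and then +2.1 kcal/mol: a move of 0.3 kcal/mol.

With 363 pairs of 281 reactions of this class counted, 1.9 kcal/mol is the median size of a barrier's move and 0.1 kcal/mol that of a gap's; eight of ten gaps move by 0.4 kcal/mol or less; among the 131 pairs with a called gap at M06-2X/def2-TZVP the order is the same at ωB97M-V/def2-TZVP for 108, the other way round for none and too close to call for 23; the count holds this pair too.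

With a further pair of the class in view, the estimate of the gap at ωB97M-V/def2-TZVP is the gap at M06-2X/def2-TZVP, to within 0.4 kcal/mol in eight cases of ten; against a gap's 0.1 kcal/mol, a barrier's own median move is 1.9 kcal/mol: twice as much or more; none of these numbers says how accurate either level is.

Here the gap moves by 0.3 kcal/mol and so lies within the 0.4 kcal/mol that eight of ten keep; the oxazol-2-yl member has the lower barrier at M06-2X/def2-TZVP and at ωB97M-V/def2-TZVP alike: the order holds.

How often such an estimate holds was counted on some computed cases of the class; for further cases it may hold less often.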